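What did the forecaster have to work with? It had the two drawn structures, the list of bonds that change, the level and the medium. It had no number from any calculation.

What do the structures show? The reactant is `C[C:7]1(C)OC(N)[C:8]1(O)[OH:6]`, a ring of four atoms made of three carbons and one oxygen. C7 carries two methyl groups and the ring oxygen. C8 carries two hydroxyl groups, one of them O6 with H6. The product is `C[CH:7](C)OC(N)[C:8](O)=[O:6]`, an open chain with a carboxylic acid group at C8.

Which bonds change between the two pictures? C7-C8 breaks, and that opens the ring. O6-H6 breaks and C7-H6 forms, so the hydrogen stands on oxygen in the reactant and on carbon in the product. C8-O6 rises to a double bond. The four reacting atoms C7, C8, O6 and H6 form a ring of their own at the transition state.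

How did the forecaster reason toward the barrier? The forecaster thought that a tight four-centre hydrogen shift between oxygen and carbon should be costly in itself. It reasoned that opening the small ring would give energy back, and that the acid group growing at C8 should stabilise the arrangement. The forecaster argued that the second hydroxyl group would lend electron density to C8. It thought that C7 could tolerate whatever charge or radical character develops on it. The forecaster concluded that these helps should bring the cost down from what an ordinary four-centre shift would ask.

What look of the transition state did it picture? The forecaster expected the product to lie below the reactant, and it thought that this would pull the transition state toward the reactant side. The forecaster reasoned that the hydrogen would have to be largely detached from O6 for the carbon-carbon bond to give way. The forecaster judged that the two pulls should balance, with both breaking bonds expected to be stretched.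

What does the geometry of the saddle point look like? The calculation gives C7-H6 at 1.54 Å and O6-H6 at 1.25 Å and C7-C8 at 2.01 Å at the transition state.

How far has each bond changed there? A word on terms comes first: by bond order is meant the Wiberg bond order in the IAO basis, by charge the IAO charge, at B3LYP-D3(BJ)/def2-SVP on the data set's geometries. On the two breaking bonds: O6-H6 has made 61% of its change in bond order at the transition state, and C7-C8 has made 58% of its change in bond order. On the forming bond: C7-H6 has made 24% of its change in bond order. For the three bonds as a group, on average the three forming and breaking bonds stand at 48% of their change in bond order. The calculation also gives a synchronicity of 0.75 at the transition state.

How high is the barrier? The convention has to be fixed beforehand: the level is B3LYP-D3/TZVP in the gas phase and the energies are given in electronic energy, unless something else is named; a barrier is counted from the reactant as the data set optimised it on its own. The energies are the RGD1 data set's own, at B3LYP-D3/TZVP; the set assigned the saddle point to this reaction with a trained classifier and reports no path followed from it at a DFT level; bond orders and charges are ours, at B3LYP-D3(BJ)/def2-SVP on the data set's geometries. The calculation gives a barrier in electronic energy at B3LYP-D3/TZVP in the gas phase (above the reactant as the data set optimised it on its own) that comes to 68.8 kcal/mol.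

Where does the product lie? The calculation gives a -19.1 kcal/mol reaction energy in electronic energy at B3LYP-D3/TZVP in the gas phase (between the molecules of the two sides, each as the data set optimised it on its own). For the back reaction it gives a reverse barrier in electronic energy at B3LYP-D3/TZVP in the gas phase (above the product as the data set optimised it on its own) that comes to 87.9 kcal/mol.

What became of the forecast, item by item? On the oxygen-hydrogen distance: the blind forecast of 1.25 Å for O6-H6 at the transition state was exactly right, which counts as a hit. On the carbon-carbon distance: the forecast of 2.05 Å for C7-C8 was 0.04 Å too long, which counts as a hit. On the look of the saddle point: the blind forecast that the transition state would be central holds: the saddle point is central. On the height of the barrier: the blind forecast of 42.0 kcal/mol for the barrier in electronic energy at B3LYP-D3/TZVP in the gas phase (above the reactant as the data set optimised it on its own) was 26.8 kcal/mol too low.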